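`F[C:3](F)(F)[S@+:4]([CH2-:7])[CH2:8][CH3:9]>>F[C:3](F)(F)[S:4][CH3:7].[CH2:8]=[CH2:9]`

`CC(=O)c1cc[c:3]([S@@+:4]([CH2-:7])[CH2:8][CH3:9])cc1>>CC(=O)c1cc[c:3]([S:4][CH3:7])cc1.[CH2:8]=[CH2:9]`

Read from left to right, both reactions drawn here are of one class: each is an alpha',beta elimination of a free sulfonium ylide over five centres, the ylide carbon taking the beta hydrogen, giving an alkene and a sulfide.

The two structures differ at one position, the group on S4: the trifluoromethyl member carries a trifluoromethyl group there, the 4-acetylphenyl member a 4-acetylphenyl group. In each reactant S4 bears a positive formal charge and three carbon substituents: the methylene carbon C7, which bears the negative formal charge; the ethyl group, joined through C8 and ending in the methyl carbon C9; and the varied group, joined through C3. In the trifluoromethyl member C3 carries three fluorine atoms. In the 4-acetylphenyl member C3 is a carbon of a benzene ring, and the acetyl group stands on the ring carbon para to it. In both reactions H9-C7 forms and H9-C9 breaks; C8-S4 breaks, and C9-C8 rises to a double bond. The varied group sits directly on S4, an atom that loses a bond. The products of each reaction are ethene, from C8 and C9, and a neutral sulfide in which S4 holds the methyl group built on C7 and keeps the varied group.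

The zero of both barriers is the reactant at its lowest located minimum; the numbers compared are electronic energies at B3LYP-D3(BJ)/def2-SVP; which barrier is the lower is said only for gaps over 1.0 kcal/mol; both media use one set of geometries, optimised in the gas phase. The trifluoromethyl member comes to a barrier of 13.3 kcal/mol in the gas phase, the 4-acetylphenyl member to one of 11.7 kcal/mol: the 4-acetylphenyl member has the lower barrier, by 1.6 kcal/mol. In a conductor-like polarizable continuum model of toluene one finds a barrier of 14.2 kcal/mol for the trifluoromethyl member and of 12.5 kcal/mol for the 4-acetylphenyl member: the two lie 1.7 kcal/mol apart, and the 4-acetylphenyl member has the lower barrier. Set against the gas phase, the conductor-like model of toluene moves the trifluoromethyl member's barrier by +0.9 kcal/mol and the 4-acetylphenyl member's by +0.8 kcal/mol; taken as the 4-acetylphenyl member's barrier less the trifluoromethyl member's, the gap is -1.6 kcal/mol in the gas phase and -1.7 kcal/mol in the conductor-like model of toluene, a move of 0.1 kcal/mol. Over 51 counted pairs, made of 49 reactions of this class, a gap moves by 0.1 kcal/mol in the median where a barrier moves by 0.6 kcal/mol (sizes alone), and by 0.5 kcal/mol or less in eight pairs of ten; 17 of the pairs have a gap that is called in the gas phase: in the conductor-like model of toluene the order is kept in 15 of these, turned round in none and too close to call in 2; this pair is one of those counted. With a further pair of the class in view, take the gap in the gas phase as the estimate of the gap in the conductor-like model of toluene, usually to within 0.5 kcal/mol; a barrier by itself moves by 0.6 kcal/mol in the median, at least twice as far as a gap (0.1 kcal/mol); how true the continuum model is lies outside these numbers. With 0.1 kcal/mol, the move of this pair's gap lies within the allowance of 0.5 kcal/mol; and the order stands: the lower barrier is the 4-acetylphenyl member's in the gas phase and in the conductor-like model of toluene.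

How often such an estimate holds was counted on some computed cases of the class; for further cases it may hold less often.

B3LYP-D3(BJ)/def2-SVP puts the gas-phase barriers too low: on the same geometries ωB97M-V/def2-TZVP gives 21.9 kcal/mol for the trifluoromethyl member and 20.2 kcal/mol for the 4-acetylphenyl member.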